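`C[C:7]1=[C:3](c2ccccc2F)[CH2:2][C:1](=[O:6])[CH2:4]1`

Which bonds have to be made and which broken, among C2-C1, C4-C1, C2-C3, C7-C4, C3-C7 and C1-O6, in `C[C:7]1=[C:3](c2ccccc2F)[CH2:2][C:1](=[O:6])[CH2:4]1>>C[C:7]([C:3](c1ccccc1F)=[CH2:2])=[CH2:4].[C-:1]#[O+:6]`?

The step drawn here, read from left to right, is a cheletropic loss of carbon monoxide from a cyclic ketone to a diene.

What is the starting molecule? It is `C[C:7]1=[C:3](c2ccccc2F)[CH2:2][C:1](=[O:6])[CH2:4]1`, a ketone with a five-membered ring of C1, C2, C3, C7 and C4. C1 is the carbonyl carbon and bears O6. C2 links C1 to C3, and C4 links C1 to C7. Both links are methylene carbons, each with two hydrogens and no other group. C3 and C7 share the double bond of the ring.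

What stands on the two carbons of that double bond? C3 bears an ortho-fluorophenyl group and C7 a methyl group. Neither group has a bond on the list of changes, and each stays on its carbon as drawn.

Which bonds are lost? Two bonds break, C2-C1 and C4-C1, and these are the two that hold C1 in the ring. No bond forms between atoms that were unbonded in the ketone.

Which of the remaining bonds change their order? C3-C7 drops to a single bond. C2-C3 rises to a double bond, and so does C7-C4. C1-O6 rises to a triple bond.

What does each product bear? One molecule has become two. The open chain `[CH2:4]=[C:7](C)[C:3](=[CH2:2])c1ccccc1F` has no ring apart from that of its ortho-fluorophenyl group, and C2 and C4 are now its methylene ends. The other product, `[C-:1]#[O+:6]`, is carbon monoxide, with a formal negative charge on C1 and a formal positive charge on O6.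

Both barriers count from the reactant at its lowest located minimum, at B3LYP-D3(BJ)/def2-SVP in the gas phase, with geometries and harmonic frequencies of that level; in this class one molecule passes through the saddle point.

The energy that vibrations keep at absolute zero, the zero-point energy, differs between starting point and saddle point: that difference is added.

This reaction's barrier: 55.8 kcal/mol in electronic energy, 53.5 kcal/mol with zero-point energy; the correction is -2.3 kcal/mol.

Over 383 counted reactions of the class: a median of -2.5 kcal/mol, -2.8 kcal/mol to -2.3 kcal/mol for four in five.

A margin of 0.3 kcal/mol around the electronic barrier less 2.5 kcal/mol took in at least four in five of these reactions: keep it for a further reaction.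

Here: 55.8 kcal/mol less 2.5 kcal/mol leaves 53.3 kcal/mol, against 53.5 kcal/mol computed: 0.2 kcal/mol apart, inside the margin.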